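Look with me at this step: `CO[B:9](OC)[CH2:7][C:2]#[CH:4].c1coc(C[CH:1]=[O:5])n1>>CO[B:9](OC)[O:5][C@H:1](Cc1ncco1)[CH:4]=[C:2]=[CH2:7]`. The forecaster pictured one cyclic event in which boron would slide from C7 onto O5 and C4 would attack C1. The step drawn here, read from left to right, is a propargylboration of an aldehyde, in which the far end of the triple bond takes the carbonyl carbon over a ring of six. To keep the cast straight, partner A is `[CH:4]#[C:2][CH2:7][B:9](OC)OC`, which bears C2, C4, C7 and B9, and partner B is `[O:5]=[CH:1]Cc1ncco1`, which bears C1 and O5.

What can you read off the drawing alone? Two bonds form, C4-C1 and B9-O5, and C7-B9 breaks. C4-C2 drops to a double bond, C2-C7 rises to a double bond, and O5-C1 drops to a single bond. Boron keeps its two methoxy groups throughout, and the oxazole ring stays on the side chain of partner B, one methylene group away from C1.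

So how high should the barrier be? The forecaster reasoned that the two methoxy groups would weaken the Lewis acidity of boron and raise the barrier. The forecaster expected a further cost at C4, which would have to rehybridise toward an allene. The forecaster judged the oxazolylmethyl group electronically mild, so it should neither activate nor deactivate the carbonyl much.

And what should the transition state look like? The forecaster reasoned that boron would coordinate to O5 and polarise the carbonyl before any carbon-carbon bond could form. B9-O5 should therefore be well on the way to its final single bond at that point. C4-C1 should stand about midway. C7-B9 should only be starting to stretch. The forecaster concluded that the transition state would be central.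

Now you leave the structures and open the calculation. Unless something else is named, an energy here is an electronic energy at ωB97X-D/def2-TZVP on geometries from B3LYP-D3(BJ)/def2-SVP in the gas phase, and a barrier is counted from the complex of the two partners.

How high is the climb? The barrier in electronic energy above the complex of the two partners in the gas phase, always with the saddle point and the minima on both sides as optimised at B3LYP-D3(BJ)/def2-SVP, comes to 9.6 kcal/mol at B3LYP-D3(BJ)/def2-SVP, 12.6 kcal/mol at B3LYP-D3(BJ)/def2-TZVP, 8.1 kcal/mol at PBE0-D3(BJ)/def2-TZVP, 12.8 kcal/mol at ωB97M-V/def2-TZVP and 15.2 kcal/mol at ωB97X-D/def2-TZVP. The blind forecast of 21.0 kcal/mol for the barrier in electronic energy above the complex of the two partners at ωB97X-D/def2-TZVP//B3LYP-D3(BJ)/def2-SVP in the gas phase was 5.8 kcal/mol too high. And the step as a whole? The two minima are separated by a reaction energy of -38.0 kcal/mol in electronic energy between the minima at the two ends of the path at ωB97X-D/def2-TZVP//B3LYP-D3(BJ)/def2-SVP in the gas phase.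

What does it cost to bring each partner into its transition-state shape? The electronic distortion energy of partner A at B3LYP-D3(BJ)/def2-SVP in the gas phase, 35.9 kcal/mol, is larger than that of partner B, 10.3 kcal/mol. Against that bill stands an electronic interaction energy of -46.4 kcal/mol between the two distorted partners at the transition state at B3LYP-D3(BJ)/def2-SVP in the gas phase.

Turn now to the saddle point, and take the new carbon-carbon contact. The optimised structure has C4-C1 measuring 2.24 Å at the transition state. The forecast of 2.22 Å for C4-C1 was 0.02 Å too short, which counts as a hit. What about the contact between boron and oxygen? Here the same structure shows B9-O5 measuring 1.59 Å. The forecast of 1.65 Å for B9-O5 was 0.06 Å too long, which counts as a hit. For scale, compare C4-C1 measuring 1.52 Å at the product end of the path and B9-O5 measuring 1.37 Å. The bond that breaks shows C7-B9 measuring 1.60 Å at the reactant end of the path and C7-B9 measuring 1.73 Å at the transition state.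

Lengths are one measure, and electrons give you another. By bond order is meant the Wiberg bond order in the IAO basis, by charge the IAO charge, at B3LYP-D3(BJ)/def2-SVP. With that settled, how far has each bond come? Take the carbon-carbon bond: C4-C1 stands at 28% of its change in bond order at the transition state. On the boron side, B9-O5 stands at 59% of its change in bond order, and C7-B9 stands at 25% of its change in bond order. Put the two new bonds side by side: the bond order of C4-C1 at the transition state, 0.28, is smaller than that of B9-O5, 0.65, and B9-O5 is further along than C4-C1 at the transition state. Now set the boron contacts against each other: at the transition state, B9-O5 is further along than C7-B9. Along the path B9-O5 changes before C7-B9. Charge crosses between the partners as well: partner B has given up 0.10 e of charge at the transition state, and partner A has taken up 0.10 e of charge at the transition state.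

How many stages are there? The path has a single stage. The calculation assigns this saddle point a synchronicity of 0.71 at the transition state. And where does the transition state sit on that path? On average the three forming and breaking bonds stand at 37% of their change in bond order at the transition state. The blind forecast that the transition state would be central does not hold: the transition state is early.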